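`C=[C:5]1CN[C:3](O)([CH3:9])[O:7]1`

What happens when the methyl group on C3 moves over to C5 in this ring, and how high is the climb?

Let us start with the drawing, which is this reaction: `C=[C:5]1CN[C:3](O)([CH3:9])[O:7]1>>C=[C:5](CN[C:3](O)=[O:7])[CH3:9]`. On the left, C3 carries four groups: the methyl carbon C9, a hydroxyl group, the ring nitrogen and the ring oxygen O7. O7 links C3 to C5, and C5 carries a methylene end through a double bond. The ring as drawn holds five atoms: C3, O7, C5, a methylene carbon and the nitrogen. On the right that ring is open. C9 now sits on C5, and C3 keeps its hydroxyl group and the nitrogen and has O7 as a carbonyl oxygen. So C9-C3 breaks, C9-C5 forms, C5-O7 breaks and C3-O7 rises to a double bond. At the transition state the reacting atoms form a ring of four atoms.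

What might one foresee from these structures? The forecaster expected a very high barrier. The forecaster reasoned that a methyl group bridging two carbons would have no orbital to help its shift. It expected the alkene at C5 to take up the arriving methyl group before C5-O7 broke. The forecaster reasoned that a much more stable product should make the transition state early. It concluded that the path would run in two stages, methyl transfer and then ring opening.

Now for the calculation. Throughout, energies are given in electronic energy at B3LYP-D3(BJ)/def2-SVP in the gas phase, unless something else is named, and a barrier is counted from the minimum at the reactant end of the path. Bond orders are Wiberg bond orders in the IAO basis.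

Where does the transition state lie? The transition state lies at 53% of the stretch of the path in which the bonds change. The atoms to look at there are C9, C3, C5 and O7. 53% into the stretch of the path in which the bonds change, the electronic energy at B3LYP-D3(BJ)/def2-SVP in the gas phase stands at 89.1 kcal/mol above the minimum at the reactant end of the path; C9-C5 is 2.17 Å long (bond order 0.40), C9-C3 is 2.55 Å long (0.12), C5-O7 is 1.49 Å long (0.79).

How high is the climb? The calculation gives a barrier in electronic energy above the minimum at the reactant end of the path at ωB97M-V/def2-TZVP//B3LYP-D3(BJ)/def2-SVP in the gas phase that comes to 93.0 kcal/mol. Beside it stands a barrier in electronic energy above the minimum at the reactant end of the path at B3LYP-D3(BJ)/def2-SVP in the gas phase that comes to 89.1 kcal/mol. The blind forecast of 55.0 kcal/mol for the barrier in electronic energy above the minimum at the reactant end of the path at B3LYP-D3(BJ)/def2-SVP in the gas phase was 34.1 kcal/mol too low. As to the place of the transition state, the blind forecast that the transition state would be early does not hold: the three forming and breaking bonds have made 50% of their change in bond order at the transition state, on average: by that measure (under 40% early, over 60% late) it is central; where it lies on the way, in per cent of the stretch, is another measure.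

Do the bonds change together or one after the other? Along the path C9-C3 changes before C9-C5, and along the path C9-C3 changes before C5-O7. The blind forecast that C9-C5 would change before C5-O7 along the path has the numbers leaning in its favour: the bond orders put C9-C5 ahead, though the lead is not large enough on every measure for a firm call. The forecast that the path would run in two stages does not hold: along the path the bonds change in one stage.

Now go on to C9-C5 and C5-O7 once more. 97% into the stretch of the path in which the bonds change, the electronic energy at B3LYP-D3(BJ)/def2-SVP in the gas phase stands at 25.1 kcal/mol above the minimum at the reactant end of the path; C9-C5 is 1.67 Å long (bond order 0.98), C9-C3 is 2.69 Å long (0.00), C5-O7 is 1.96 Å long (0.13). At 97% of that stretch the path is not yet at its end: the energy there lies 52.1 kcal/mol above the minimum at the product end of the path. The whole step comes out with a reaction energy in electronic energy between the minima at the two ends of the path at B3LYP-D3(BJ)/def2-SVP in the gas phase that comes to -27.0 kcal/mol.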